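Start with the groups that sit on the reacting atoms, and keep the drawing in front of you: `Clc1ccc([N:5]=[N+:4]=[N-:7])cc1.C[C:2]#[C:8]Br>>C[c:2]1[n:7][n:4][n:5](-c2ccc(Cl)cc2)[c:8]1Br`. What does N5 carry? A benzene ring, with a chlorine para to the point of attachment. N5 is the azide nitrogen bonded to that ring; N4 is the central nitrogen, with the formal plus charge, and N7 is the terminal nitrogen, with the formal minus charge. In the other molecule, C2 and C8 are joined by a triple bond. C2 carries a methyl group and C8 carries a bromine. As drawn, from left to right, this step is a 1,3-dipolar cycloaddition of an azide to an alkyne.

Which atoms meet? Read the labels off the product: N5 is bonded to C8, and N7 is bonded to C2. Two bonds form, N5-C8 and N7-C2, one at each end of the azide. Does any atom leave? No: the chlorine, the bromine and the methyl group all stay on the atoms that carried them. And the transition state? There the reacting atoms N5, N4, N7, C2 and C8 form a ring of five atoms.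

What do you have at the end? The product holds a new five-membered ring of three nitrogens and two carbons, closed by N5-C8 and N7-C2. In that ring N5 bears the chlorophenyl group, C8 the bromine and C2 the methyl group, while N4 stands between N5 and N7 and bears no group. C8-C2, drawn triple in the alkyne, is a bond of the ring in the product.

On geometries from B3LYP-D3(BJ)/def2-SVP throughout: electronic energies in the gas phase, with barriers from the separated molecules. At B3LYP/def2-SVP this step's barrier is 22.6 kcal/mol, at B3LYP-D3(BJ)/def2-SVP 15.3 kcal/mol: a move by -7.3 kcal/mol. The class's own record, 131 steps computed alike: a median move of -6.6 kcal/mol, eight of ten from -8.0 kcal/mol to -5.2 kcal/mol: this step lies inside that span. A next step of this class computed alike: its barrier at B3LYP/def2-SVP plus the class's median, give or take 1.4 kcal/mol, is what to expect at B3LYP-D3(BJ)/def2-SVP: it held in eight of ten or more of these steps. For this step the sum is 16.0 kcal/mol and the barrier at B3LYP-D3(BJ)/def2-SVP 15.3 kcal/mol: 0.7 kcal/mol apart, within the allowance; without the median added the miss is 7.3 kcal/mol; this step is one of the 131 steps counted.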